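Around the carbon-carbon double bond of `CC(=O)/[CH:1]=[C:5](/[C:9](C)=O)[NH2:4]>>CC(=O)[CH:1]([C:9](C)=O)[C-:5]=[NH2+:4]` sit three groups and one hydrogen: C1 carries an acetyl group and a hydrogen, and C5 carries an amino group, N4, and a second acetyl group, whose carbonyl carbon is C9. Its class: steps of two public data sets, computed anew, in which bonds between the same elements form, break and change their order in the same pattern. The reactant is an open chain of six carbons, with a ketone carbonyl on either side of the C1-C5 double bond. As drawn, the amino group and the acetyl group on C1 stand on the same side of that double bond, and the two acetyl groups stand on opposite sides. C9 bears a methyl group and a carbonyl oxygen, and it keeps both through the step. N4 keeps its two hydrogens, and the hydrogen on C1 stays on C1. What changes carbon is the acetyl group on C5, which passes to C1, the neighbouring atom across the double bond. The C5-C9 bond breaks. The new C9-C1 bond forms. The C5-C1 double bond drops to a single bond. The C5-N4 bond rises to a double bond. At the saddle point C1, C5 and C9 form a ring of three atoms, and C5-N4, a bond that changes, lies outside it. In the product C1 has four single bonds, to its hydrogen, to C5 and to the two acetyl groups. C5 is bonded to C1 and N4 and nothing else, and it bears a formal negative charge. N4 bears a formal positive charge, and the molecule stays neutral overall. On geometries from B3LYP-D3(BJ)/def2-SVP throughout: electronic energies in the gas phase, with barriers from the minimum at the reactant end of the path. From B3LYP/def2-SVP to B3LYP-D3(BJ)/def2-SVP this step's barrier goes from 64.5 kcal/mol to 64.4 kcal/mol: by -0.1 kcal/mol. Its class, 116 steps computed alike, has a median of -0.1 kcal/mol for that change, with eight of ten from -0.6 kcal/mol to +0.3 kcal/mol: this step lies inside that span. A small median move, -0.1 kcal/mol: what counts on a next step of this class computed alike is the allowance, 0.5 kcal/mol around the barrier at B3LYP/def2-SVP with the median added: it held in eight of ten or more of these steps. On this step itself 64.5 kcal/mol with the median added gives 64.4 kcal/mol, 0.0 kcal/mol from the 64.4 kcal/mol at B3LYP-D3(BJ)/def2-SVP: within that allowance; with nothing added the two barriers lie 0.1 kcal/mol apart; this step is one of the 116 steps counted.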